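A methyl group stands on each end of the carbon-nitrogen double bond of the imine, and the carbon of the alcohol bears hydrogens and its hydroxyl group alone: `[CH3:5][OH:7].C/[CH:8]=[N:4]/C>>[CH2:5]=[O:7].C[CH2:8][NH:4]C`. As drawn, from left to right, this step is an uncatalysed transfer of two hydrogens from an alcohol to an imine.

The alcohol `[CH3:5][OH:7]` is methanol: a single carbon, C5, with three hydrogens and the hydroxyl oxygen O7. Of the three hydrogens on C5, H5 is the one that takes part in the reaction; the two others remain on C5. The hydroxyl hydrogen on O7 is H7. The imine `C/[CH:8]=[N:4]/C` has C8 and N4 as its reacting atoms. C8 carries one hydrogen and a methyl group, and N4 carries a methyl group and no hydrogen. Neither reactant holds a ring or a formal charge, and O7 and N4 are the sole atoms in either molecule that are neither carbon nor hydrogen.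

C5 and O7 belong to one molecule, C8 and N4 to the other, and each pair stays joined across the step. On the alcohol side, H5-C5 breaks and O7-H7 breaks. On the imine side, H5-C8 forms and H7-N4 forms. The hydrogen from carbon thus ends on carbon, and the hydrogen from oxygen ends on nitrogen. C5-O7 rises to a double bond, and C8-N4 drops to a single bond. The products are formaldehyde `C=O`, with its new carbonyl group, and the amine `C[CH2:8][NH:4]C`, whose nitrogen N4 now bears a hydrogen, a methyl group and an ethyl group.

On geometries from B3LYP-D3(BJ)/def2-SVP throughout: electronic energies in the gas phase, with barriers from the separated molecules. Between B3LYP/def2-SVP and B3LYP-D3(BJ)/def2-SVP this step's barrier moves by -5.2 kcal/mol: from 25.1 kcal/mol to 19.9 kcal/mol. Of its class 50 steps are computed alike: for them that move has a median of -6.8 kcal/mol, and eight of ten lie between -8.9 kcal/mol and -5.6 kcal/mol: this step lies over the upper end of that span. What to allow for on a next step of this class computed alike: 2.1 kcal/mol around the barrier at B3LYP/def2-SVP with the class's median added, as in eight of ten or more of these steps. For this step the sum is 18.3 kcal/mol and the barrier at B3LYP-D3(BJ)/def2-SVP 19.9 kcal/mol: 1.6 kcal/mol apart, within the allowance; that allowance is the span's longer side: a step can lie beyond the nearer end of the span and within the allowance; with nothing added the two barriers lie 5.2 kcal/mol apart; this step is one of the 50 steps counted. On the same geometries the more reliable ωB97M-V/def2-TZVP gives this step a barrier of 30.3 kcal/mol.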